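`[H]/N=[C:6](\[NH:9]N)[N:3](C)[N:7]=C`

A: Four atoms make up the ring in which everything happens: N9, C6, N3 and N7. In the reactant `[H]/N=[C:6](\[NH:9]N)[N:3](C)[N:7]=C` three of its sides are bonds already. C6 carries the hydrazino nitrogen N9 and the methylated nitrogen N3, and N3 in turn carries the imine nitrogen N7.

B: And the fourth side, between N9 and N7, is open.

A: Yes. N9-N7 forms. N9-C6 breaks, and N3-N7 breaks too. What is left falls into two molecules, `C[N:3]=[C:6]=N` and `C=[N:7][NH:9]N`.

B: So N9, with its amino group, leaves C6 and ends up on N7. And C6 keeps N3 and its imino nitrogen.

A: Right, and N3-C6 rises to a double bond, as the drawn product shows.

B: Then my questions. Where along the path does the transition state lie? How high is it? And do the two bonds that break go at once, or one after the other?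

A: Two conventions, before any value. On the bonds, by bond order is meant the Wiberg bond order in the IAO basis, by charge the IAO charge. On the energies, what follows is electronic energy at B3LYP-D3(BJ)/def2-SVP in the gas phase wherever nothing else is named, with each barrier counted from the minimum at the reactant end of the path.

B: Fine. Take me to the top of the path. What do the three sides of the ring look like there?

A: In the calculation, at 63% of the stretch of the path in which the bonds change the electronic energy at B3LYP-D3(BJ)/def2-SVP in the gas phase is 77.5 kcal/mol above the minimum at the reactant end of the path, with N9-N7 at 1.90 Å (bond order 0.49), N9-C6 at 1.49 Å (0.85), N3-N7 at 2.08 Å (0.37).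

B: Is that point the saddle itself?

A: It is: the transition state lies at 63% of the stretch of the path in which the bonds change.

B: Then the height is settled for the level of the geometry. State it as a barrier, please.

A: The path has a 77.5 kcal/mol barrier in electronic energy above the minimum at the reactant end of the path at B3LYP-D3(BJ)/def2-SVP in the gas phase. A single-point energy on the same geometries yields an 83.2 kcal/mol barrier in electronic energy above the minimum at the reactant end of the path at ωB97M-V/def2-TZVP//B3LYP-D3(BJ)/def2-SVP in the gas phase.

B: Now the far end. I want to see whether the two fragments have come apart, so look at the contacts of C6 with N9 and of N3 with N7, and at the new nitrogen-nitrogen link.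

A: Close to the end of the stretch, at 99% of the stretch of the path in which the bonds change the electronic energy at B3LYP-D3(BJ)/def2-SVP in the gas phase is 31.8 kcal/mol above the minimum at the reactant end of the path, with N9-N7 at 1.36 Å (bond order 1.11), N9-C6 at 2.18 Å (0.14), N3-N7 at 2.74 Å (0.00).

B: That leaves the sequence of the two breaking bonds. Where does each pass its midpoint?

A: For the nitrogen-nitrogen side of the ring, N3-N7 is half changed at 57% of the stretch of the path in which the bonds change. For the side at carbon, N9-C6 is half changed at 81% of that stretch.

B: And the computed verdict on their order?

A: Along the path N3-N7 changes before N9-C6.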